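`O=[C:6]1[CH:9]=[C:2](C(F)(F)F)[C@@H:7]1Oc1ccccc1`

The bonds on our board today are C6-C7, C6-C9, C2-C7 and C9-C2, and we write them into the reaction as drawn: `O=[C:6]1[CH:9]=[C:2](C(F)(F)F)[C@@H:7]1Oc1ccccc1>>O=[C:6]=[CH:9]/[C:2](C(F)(F)F)=[CH:7]/Oc1ccccc1`. Let us read the left side slowly. The reactant has a ring of four atoms. Going round it we meet C6, which carries the carbonyl oxygen, then C9, which carries one hydrogen, then C2, which carries the trifluoromethyl group, and then C7, which carries one hydrogen and the phenoxy group. Now the right side. C6-C7 breaks. C6-C9 rises to a double bond, C2-C7 rises to a double bond, and C9-C2 drops to a single bond. So C6 ends with double bonds on both sides, one to oxygen and one to C9. The trifluoromethyl group stays on C2, the phenoxy group stays on C7, and the stereocentre at C7 is gone in the drawn product.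

As drawn, from left to right, this step is an electrocyclic ring opening of a cyclobutenone to a vinylketene.

We now have one saddle point between these two structures, and we put some questions to it. How high is it? From where do we count? How far does the number move with the level of theory, on unchanged structures? And how far with a medium around the molecule?

We need a convention before we write any energy on the board. Unless something else is named, an energy here is an electronic energy at ωB97M-V/def2-TZVP on geometries from B3LYP-D3(BJ)/def2-SVP in the gas phase, and a barrier is counted from the reactant at its lowest located minimum.

For the height of the saddle point, the calculation finds a 24.6 kcal/mol barrier in electronic energy above the reactant at its lowest located minimum at ωB97M-V/def2-TZVP//B3LYP-D3(BJ)/def2-SVP in the gas phase.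

Now the starting point of the count. The minimum at the reactant end of the path is a starting point of its own. For that minimum we write down a 24.6 kcal/mol barrier in electronic energy above the minimum at the reactant end of the path at ωB97M-V/def2-TZVP//B3LYP-D3(BJ)/def2-SVP in the gas phase.

Next we turn to the level of theory. Keeping the structures of the saddle point and of the minima on both sides as B3LYP-D3(BJ)/def2-SVP gave them, the barrier in electronic energy above the reactant at its lowest located minimum in the gas phase is 21.1 kcal/mol at B3LYP-D3(BJ)/def2-SVP, 19.9 kcal/mol at B3LYP-D3(BJ)/def2-TZVP, 23.8 kcal/mol at M06-2X/6-311+G(d,p), 22.2 kcal/mol at PBE0-D3(BJ)/def2-TZVP and 24.6 kcal/mol at ωB97M-V/def2-TZVP.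

Each of these can also be read against the level that produced the geometries. We begin with the functional kept as it is: going from B3LYP-D3(BJ)/def2-SVP to B3LYP-D3(BJ)/def2-TZVP//B3LYP-D3(BJ)/def2-SVP, in electronic energy in the gas phase, lowers the barrier, counted from the reactant at its lowest located minimum, by 1.2 kcal/mol. Then we take another functional: going from B3LYP-D3(BJ)/def2-SVP to M06-2X/6-311+G(d,p)//B3LYP-D3(BJ)/def2-SVP, in electronic energy in the gas phase, raises the barrier, counted from the reactant at its lowest located minimum, by 2.8 kcal/mol. A third functional goes on the board beside it: going from B3LYP-D3(BJ)/def2-SVP to PBE0-D3(BJ)/def2-TZVP//B3LYP-D3(BJ)/def2-SVP, in electronic energy in the gas phase, raises the barrier, counted from the reactant at its lowest located minimum, by 1.1 kcal/mol.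

The medium is the last thing we vary, and we have two continuum models to look at. With the one, going from the gas phase to a conductor-like polarizable continuum model of toluene at B3LYP-D3(BJ)/def2-SVP, in electronic energy, moves the barrier, counted from the reactant at its lowest located minimum, by 0.6 kcal/mol, which counts as about the same. With the other, going from the gas phase to the SMD (solvation model based on density) continuum model of acetonitrile at B3LYP-D3(BJ)/def2-SVP, in electronic energy, raises the barrier, counted from the reactant at its lowest located minimum, by 1.6 kcal/mol.

Where does the step lead? The geometry's own level gives a reaction energy of -5.5 kcal/mol in electronic energy between the minima at the two ends of the path at B3LYP-D3(BJ)/def2-SVP in the gas phase. The home level gives a reaction energy of -3.0 kcal/mol in electronic energy between the minima at the two ends of the path at ωB97M-V/def2-TZVP//B3LYP-D3(BJ)/def2-SVP in the gas phase.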